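`COC(=O)C[C:2]1=[C:6](C)[CH2:4]O[CH2:5]1>>COC(=O)C[c:2]1[c:6](C)[cH:4]o[cH:5]1.[H][H]`

`COC(=O)c1ccc([C:2]2=[C:6](C)[CH2:4]O[CH2:5]2)cc1>>COC(=O)c1ccc(-[c:2]2[c:6](C)[cH:4]o[cH:5]2)cc1.[H][H]`

Each of the two reactions drawn here, read from left to right, is a loss of dihydrogen from a five-membered ring (a 1,4-elimination across the ring).

The single change between the two structures is the group on C2: a (methoxycarbonyl)methyl group in the (methoxycarbonyl)methyl member, a 4-(methoxycarbonyl)phenyl group in the 4-(methoxycarbonyl)phenyl member. Every other atom of the two reactants is the same. Each reactant is a dihydrofuran: a five-membered ring of C2, C6, C4, the ring oxygen and C5, with a double bond C6-C2 and a methyl group on C6. C4 and C5 are methylene carbons, each bonded to the ring oxygen. In both members the bonds H4-C4 and C5-H5 break, and the new bond H4-H5 forms. Within the ring, C6-C2 drops to a single bond, C4-C6 rises to a double bond, and C2-C5 rises to a double bond. The varied group sits on C2, which carries no hydrogen; C2 stands next to C5, which loses H5, and two bonds from C4, through C6. In the (methoxycarbonyl)methyl member a methylene links C2 to the ester group; in the 4-(methoxycarbonyl)phenyl member a benzene ring links C2 to the ester group, which stands para to C2. The products are dihydrogen and a furan that keeps the methyl group on C6 and each member's own group on C2.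

No structure is optimised anew for either level: the geometries are those of B3LYP-D3(BJ)/def2-SVP; the two barriers have the same kind of zero: the reactant at its lowest located minimum; electronic energy and the gas phase apply to every barrier here; which barrier is the lower is said only for gaps over 1.0 kcal/mol. At M06-2X/def2-TZVP the calculation gives 56.7 kcal/mol for the (methoxycarbonyl)methyl member and 55.6 kcal/mol for the 4-(methoxycarbonyl)phenyl member: the 4-(methoxycarbonyl)phenyl member has the lower barrier, by 1.1 kcal/mol. The (methoxycarbonyl)methyl member comes to a barrier of 55.0 kcal/mol at ωB97M-V/def2-TZVP, the 4-(methoxycarbonyl)phenyl member to one of 54.0 kcal/mol: the two lie 1.0 kcal/mol apart, too close to call. The barriers move by -1.7 kcal/mol for the (methoxycarbonyl)methyl member and by -1.6 kcal/mol for the 4-(methoxycarbonyl)phenyl member between M06-2X/def2-TZVP and ωB97M-V/def2-TZVP; the 4-(methoxycarbonyl)phenyl member's barrier less the (methoxycarbonyl)methyl member's makes a gap of -1.1 kcal/mol before the change and of -1.0 kcal/mol after, a move of 0.1 kcal/mol. With 245 pairs of 213 reactions of this class counted, by size, the median move is 1.1 kcal/mol for a barrier and 0.1 kcal/mol for a gap, and eight gaps of ten move by 0.2 kcal/mol or less; 90 of the pairs have a gap that is called at M06-2X/def2-TZVP: at ωB97M-V/def2-TZVP the order is kept in 78 of these, turned round in none and too close to call in 12; this pair is among those counted. With a further pair of the class in view, take the gap at M06-2X/def2-TZVP as the estimate of the gap at ωB97M-V/def2-TZVP, usually to within 0.2 kcal/mol; a barrier by itself moves by 1.1 kcal/mol in the median, at least twice as far as a gap (0.1 kcal/mol); the 0.2 kcal/mol comes from the spread of the gaps' moves and says nothing of the error of either level. Worked on this pair: a move of 0.1 kcal/mol, within the allowance of 0.2 kcal/mol; and the order that is called at M06-2X/def2-TZVP cannot be called at ωB97M-V/def2-TZVP.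

How often such an estimate holds was counted on some computed cases of the class; for further cases it may hold less often.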